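`NC(=O)[CH:2]=[CH2:7].Clc1ccc([C:5](=[O:4])[O:10][OH:6])cc1>>NC(=O)[C@@H:2]1[CH2:7][O:6]1.Clc1ccc([C:5]([OH:4])=[O:10])cc1`

`NC(=O)[CH:2]=[CH2:7].O=[N+]([O-])c1cccc([C:5](=[O:4])[O:10][OH:6])c1>>NC(=O)[C@H:2]1[CH2:7][O:6]1.O=[N+]([O-])c1cccc([C:5]([OH:4])=[O:10])c1`

As drawn, from left to right, either reaction is an epoxidation of an alkene by a peracid (the Prilezhaev reaction).

The single change between the two structures lies on the aromatic ring of the peracid: the 4-chlorophenyl member has a chlorine atom para to C5, and the 3-nitrophenyl member has a nitro group meta to C5. In each member the ring is bonded directly to C5, the carbonyl carbon of the peracid. The changed group therefore stands further off from the reacting atoms, on the ring and away from C5 itself. C5 keeps its three neighbours: the ring, the carbonyl oxygen O4 and O10, the inner oxygen of the peroxy chain O10-O6-H6. The alkene in both members is acrylamide, with the double bond C7-C2, the primary amide group on C2 and a methylene end at C7. The bond changes are the same in both reactions. C7-O6 and C2-O6 form, and O6-O10 breaks, which hands O6 from the peracid to the alkene. O6-H6 breaks and H6-O4 forms, moving the hydrogen onto the carbonyl oxygen. C7-C2 drops to a single bond, C5-O4 drops to a single bond, and O10-C5 rises to a double bond. The products are the epoxide of acrylamide, a ring of C2, C7 and O6 with the amide group on C2, and a carboxylic acid that keeps the aromatic ring of its peracid on C5.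

The barriers are told in electronic energy, in the gas phase; at 1.0 kcal/mol or less a gap counts as too close to call; either member's barrier starts from the separated molecules; the energies at both levels rest on the geometries optimised at B3LYP-D3(BJ)/def2-SVP. At B3LYP-D3(BJ)/def2-SVP one finds a barrier of 13.0 kcal/mol for the 4-chlorophenyl member and of 11.9 kcal/mol for the 3-nitrophenyl member; the 3-nitrophenyl member's is the lower by 1.1 kcal/mol. At B3LYP-D3(BJ)/def2-TZVP the calculation gives 14.8 kcal/mol for the 4-chlorophenyl member and 13.5 kcal/mol for the 3-nitrophenyl member; the 3-nitrophenyl member's is the lower by 1.3 kcal/mol. The change from B3LYP-D3(BJ)/def2-SVP to B3LYP-D3(BJ)/def2-TZVP moves the 4-chlorophenyl member's barrier by +1.8 kcal/mol and the 3-nitrophenyl member's by +1.6 kcal/mol; taken as the 3-nitrophenyl member's barrier less the 4-chlorophenyl member's, the gap is -1.1 kcal/mol at B3LYP-D3(BJ)/def2-SVP and -1.3 kcal/mol at B3LYP-D3(BJ)/def2-TZVP, a move of 0.2 kcal/mol. Taking the counted pairs of the class together, 551 pairs of 404 reactions, the sizes of the moves have these medians: 1.8 kcal/mol for a barrier, 0.5 kcal/mol for a gap; for eight of ten gaps the move is 1.0 kcal/mol or less; of the 390 pairs whose gap is called at B3LYP-D3(BJ)/def2-SVP, the order is kept at B3LYP-D3(BJ)/def2-TZVP by 355, turned round by none and too close to call for 35; the count holds this pair too. For a further pair of this class, carry the gap over from B3LYP-D3(BJ)/def2-SVP to B3LYP-D3(BJ)/def2-TZVP unchanged and allow 1.0 kcal/mol, which covers eight cases of ten; a barrier by itself moves by 1.8 kcal/mol in the median, at least twice as far as a gap (0.5 kcal/mol); these numbers are on the change of level alone, not on how true either level is. With 0.2 kcal/mol, the move of this pair's gap lies within the 1.0 kcal/mol that eight of ten keep; the 3-nitrophenyl member has the lower barrier at B3LYP-D3(BJ)/def2-SVP and at B3LYP-D3(BJ)/def2-TZVP alike: the order holds.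

How often such an estimate holds was counted on some computed cases of the class; for further cases it may hold less often.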